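The bond that forms and the bond that breaks both sit at one carbon of the thiophene ring: `[Pd+:5]([c:3]1c2C(N(C(=O)c2cc(OC)c1)c1ccc(O)cc1)=O)(<-[OH:1][B-:2]([c:4]1sccc1)(O)O)<-[P:6](C1CCCCC1)(C1CCCCC1)C1CCCCC1>>[Pd:5](<-[P:6](C1CCCCC1)(C1CCCCC1)C1CCCCC1)([c:3]1c2c(C(N(C2=O)c2ccc(cc2)O)=O)cc(c1)OC)(<-[OH:1][B:2](O)O)[c:4]1sccc1`. C4 leaves B2 for Pd5. The drawing shows a transmetalation from boron to palladium. Pd5 holds C3, an aryl carbon of a benzene ring that bears a methoxy group and is fused to a cyclic imide, whose nitrogen carries a hydroxyphenyl group. Pd5 also holds P6 and O1 through dative bonds. P6 belongs to tricyclohexylphosphine. B2 carries O1, two further hydroxyl groups and the thienyl group, and that thienyl group is what moves. In the final drawing, B2 keeps its three oxygens and O1 stays on Pd5, beside C3, C4 and P6. A neural network potential named OrbMol v2 produced energies and structures. The drawing leaves open where the groups stand and how far the transfer has gone at its saddle. Where does C4 stand before the transfer begins? C4 already touches Pd5 at the start, though the drawing shows no bond between the two. How are the groups arranged on Pd5 at the saddle? Around Pd5, C4 faces P6 and O1 faces C3 at the saddle point. The angle P6-Pd5-C4 runs from 172° at the transition state to 178° in the form it reaches. How far has the carbon moved from boron to metal? At the saddle point Pd5-C4 is 2.14 Å; it is 2.34 Å in the form it leaves and 2.03 Å in the form it reaches. In the form it leaves C4-B2 is 1.65 Å, at the transition state 2.02 Å. The angle Pd5-C4-B2 moves from 86° in the form it leaves to 79° at the transition state. What becomes of the boron centre as it loses the carbon? The sum of the three oxygen-boron-oxygen angles at B2 reads 343° at the saddle, against 330° in the form it leaves and 360° in the form it reaches. What do the dative bonds do meanwhile? Pd5-P6 stands at 2.33 Å in the transition structure, against 2.30 Å in the form it leaves and 2.40 Å in the form it reaches. In the form it leaves Pd5-O1 is 2.14 Å, at the transition state 2.16 Å. The potential mimics ωB97M-V in def2-TZVPD. How much energy does the passage take? The scale is gas-phase electronic energy, from the starting minimum. The step crosses a saddle point 10.7 kcal/mol above the start. The path started from a single starting conformer. Counted from the start, the final form is 2.3 kcal/mol lower. The final form faces a return barrier of 13.0 kcal/mol. Only this step of the cycle was computed.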